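At the transition state of this step, which of the two new carbon-carbon bonds is the shorter? The reaction as drawn is `COc1ccc2c(/[CH:9]=[CH:7]/C(=O)c3ccncc3)c(C(F)(F)F)[nH]c2c1.o1[cH:1][cH:2][cH:3][cH:8]1>>COc1ccc2c([C@@H:9]3[C@@H:7](C(=O)c4ccncc4)[C@H:8]4O[C@@H:1]3[CH:2]=[CH:3]4)c(C(F)(F)F)[nH]c2c1`.

In kind, the step is a Diels-Alder reaction.

Which bonds have to change? C9-C1 and C7-C8 are the new bonds, and they join the substrate to the furan at the two carbons flanking the furan oxygen. C9-C7 falls to a single bond. In the furan ring, C1-C2 and C3-C8 drop to single bonds, and C2-C3 rises to a double bond. The product holds a six-membered carbon ring with an oxygen bridge.

What sits on the reacting atoms? C9 carries an indole ring, with a trifluoromethyl group on the carbon next to the ring nitrogen and a methoxy group on the benzene part. C7 carries a ketone carbonyl whose carbon also bears a pyridine ring. C1 and C8 each carry one hydrogen and are bonded to the furan oxygen.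

With these groups in place, which partner gives up charge? For this question and the ones behind it, the charges and the Wiberg bond orders come from GFN2-xTB. The furan has given up electron density at the saddle point, and the substrate has taken up electron density at the transition state. A neural network potential named OrbMol v2 produced both energies and geometries. The potential was trained to match ωB97M-V with def2-TZVPD. Geometries and energies both carry a correction from a small network taught on like steps at the potential's target DFT level.

Back to the two new bonds: how long are they? C7-C8 at the saddle point, 2.17 Å, is longer than C9-C1, 2.02 Å.

How far has each bond changed in that structure? The two new bonds show a C9-C1 bond order of 0.42 in the transition structure and a C7-C8 bond order of 0.33. The alkene shows a C9-C7 bond order of 1.36. The furan ring shows a C1-C2 bond order of 1.27, a C2-C3 bond order of 1.56 and a C3-C8 bond order of 1.31.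

How large is the barrier? In what comes now, gas-phase electronic energy is meant, measured from the separate molecules. The computation yields a 21.4 kcal/mol barrier. One starting conformer lies behind the barrier.

And where does the step finish? It closes with an energy change of -11.1 kcal/mol, between the isolated, relaxed molecules of both sides. The carbonyl group on the alkene lies away from the diene (exo), and the other approach is not told here.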